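`CO[c:2]1o[cH:6][cH:8][cH:9]1.O=C[CH:7]=[CH2:5]`

I start with the ring of six reacting atoms at the saddle point: C2, C9, C8, C6, C7, C5. I write the step out: `CO[c:2]1o[cH:6][cH:8][cH:9]1.O=C[CH:7]=[CH2:5]>>CO[C@@:2]12O[C@@H:6]([CH:8]=[CH:9]1)[C@@H:7](C=O)[CH2:5]2`. The furan `CO[c:2]1[cH:9][cH:8][cH:6]o1` carries its methoxy group on C2. The aldehyde `[CH2:5]=[CH:7]C=O` offers the methylene end C5 and the carbon C7 next to the formyl group.

Now the bonds. C2-C5 forms. C6-C7 forms. C9-C8 rises to a double bond. C2-C9 drops to a single bond. C8-C6 drops to a single bond. C5-C7 drops to a single bond. The ring oxygen stays where it is and ends up bridging C2 and C6 in `CO[C@]12C=C[C@H](O1)[C@@H](C=O)C2`. The calculation has the saddle point endo, with the aldehyde s-cis.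

The saddle point and the minima on both sides were optimised at B3LYP-D3(BJ)/def2-SVP. Every other level named below is a single point on those geometries. How high is the barrier at the geometry's own level? How does the number differ at the other levels?

One convention before any energy: what follows is electronic energy at B3LYP-D3(BJ)/def2-SVP in the gas phase wherever nothing else is named, with each barrier counted from the separated molecules. For the climb I get a 13.3 kcal/mol barrier in electronic energy above the separated molecules at B3LYP-D3(BJ)/def2-SVP in the gas phase. Across the step there is a reaction energy of -9.4 kcal/mol in electronic energy between the separate, relaxed molecules of the two sides at B3LYP-D3(BJ)/def2-SVP in the gas phase.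

I move to the next level on my list. There I have a 21.8 kcal/mol barrier in electronic energy above the separated molecules at B3LYP/def2-SVP//B3LYP-D3(BJ)/def2-SVP in the gas phase. Stated as a difference, at B3LYP-D3(BJ)/def2-SVP, in electronic energy, the D3(BJ) dispersion term lowers the barrier, counted from the separated molecules, by 8.5 kcal/mol.

Then comes the next name. On the same geometries I obtain a 17.3 kcal/mol barrier in electronic energy above the separated molecules at B3LYP-D3(BJ)/def2-TZVP//B3LYP-D3(BJ)/def2-SVP in the gas phase. As a shift, set against B3LYP-D3(BJ)/def2-SVP, B3LYP-D3(BJ)/def2-TZVP//B3LYP-D3(BJ)/def2-SVP raises the barrier, counted from the separated molecules, by 4.0 kcal/mol, both in electronic energy in the gas phase.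

Another name on my list follows. Here I find a 10.0 kcal/mol barrier in electronic energy above the separated molecules at PBE0-D3(BJ)/def2-SVP//B3LYP-D3(BJ)/def2-SVP in the gas phase. In this case, set against B3LYP-D3(BJ)/def2-SVP, PBE0-D3(BJ)/def2-SVP//B3LYP-D3(BJ)/def2-SVP lowers the barrier, counted from the separated molecules, by 3.3 kcal/mol, both in electronic energy in the gas phase.

Two levels remain. For one of them, set against B3LYP-D3(BJ)/def2-SVP, ωB97X-D/def2-SVP//B3LYP-D3(BJ)/def2-SVP raises the barrier, counted from the separated molecules, by 2.9 kcal/mol, both in electronic energy in the gas phase. For the other, set against B3LYP-D3(BJ)/def2-SVP, ωB97X-D/6-311+G(d,p)//B3LYP-D3(BJ)/def2-SVP raises the barrier, counted from the separated molecules, by 4.7 kcal/mol, both in electronic energy in the gas phase.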